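I start from the drawing: `COC[C:3](=[O:6])[CH:1]=[C:2]=[O:8].FC(F)(F)[CH:9]=[O:5]>>COC[C:3]1=[CH:1][C:2](=[O:8])[O:5][C@H:9](C(F)(F)F)[O:6]1`. The forecaster thought of a four-atom chain at the first look, running from O6 through C3 and C1 to C2. It thought of the aldehyde carbonyl, C9 to O5, as the two-atom part that would add across that chain.

I check the labels before I go on. O6 sits on C3 as a ketone oxygen. C3 is joined to C1, C1 to C2, and C2 carries O8. C3 also bears the methoxymethyl group. C9 bears the trifluoromethyl group. Two bonds form: O6-C9 and C2-O5. That closes a six-membered ring of O6, C3, C1, C2, O5 and C9. C3-C1 rises to a double bond. O6-C3 drops to a single bond. C1-C2 drops to a single bond. C9-O5 drops to a single bond.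

The step drawn here, read from left to right, is a [4+2] cycloaddition of an alpha-oxoketene with a carbonyl compound to a 1,3-dioxin-4-one. Partner A is `COC[C:3](=[O:6])[CH:1]=[C:2]=[O:8]`, which bears C1, C2, C3, O6 and O8, and partner B is `[O:5]=[CH:9]C(F)(F)F`, which bears O5 and C9.

Back to the forecast. The forecaster reasoned that the ketene end would need no approach from above the chain. It thought a nearly flat arrangement would cost little in reorganising electrons. The forecaster judged C2 to be strongly electrophilic and O5 to be its natural nucleophile. It expected C2-O5 to be clearly more advanced than O6-C9. It thought the trifluoromethyl group would make C9 unusually electrophilic. That should help O6 swing toward C9. Both bonds should stay long relative to the product. The forecaster concluded that the step would be strongly exothermic, and that the transition state would be early. It concluded with a figure for the barrier and a length for each new bond.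

I leave the forecast there and open the calculation. The saddle point carries a single imaginary frequency of 163i cm-1. That settles what I am looking at, and the height comes next. An energy needs a convention, and I fix it now: barriers are counted from the complex of the two partners; unless something else is named they are given in electronic energy, in the gas phase, at ωB97M-V/def2-TZVP//B3LYP-D3(BJ)/def2-SVP.

With the saddle point and the minima on both sides kept as optimised at B3LYP-D3(BJ)/def2-SVP, the barrier in electronic energy above the complex of the two partners in the gas phase comes to 6.3 kcal/mol at B3LYP-D3(BJ)/def2-SVP, 6.5 kcal/mol at B3LYP-D3(BJ)/6-31G(d), 11.2 kcal/mol at M06-2X/6-311+G(d,p), 4.8 kcal/mol at PBE0-D3(BJ)/def2-SVP and 8.9 kcal/mol at ωB97M-V/def2-TZVP. The blind forecast of 8.0 kcal/mol for the barrier in electronic energy above the complex of the two partners at ωB97M-V/def2-TZVP//B3LYP-D3(BJ)/def2-SVP in the gas phase lies 0.9 kcal/mol under the calculated value and counts as a hit.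

What goes into that height? I look at the cost of bending the two partners into shape. The electronic distortion energy of partner A at B3LYP-D3(BJ)/def2-SVP in the gas phase, 11.8 kcal/mol, is larger than that of partner B, 3.9 kcal/mol. Against that stands an electronic interaction energy of -18.1 kcal/mol between the two distorted partners at the transition state at B3LYP-D3(BJ)/def2-SVP in the gas phase. Which orbital pair lies closer? The gap from the HOMO of partner B to the LUMO of partner A at B3LYP-D3(BJ)/def2-SVP, 6.7 eV, is larger than the gap from the HOMO of partner A to the LUMO of partner B at B3LYP-D3(BJ)/def2-SVP, 4.6 eV. The whole step, end to end, carries a reaction energy of -25.5 kcal/mol in electronic energy between the minima at the two ends of the path at ωB97M-V/def2-TZVP//B3LYP-D3(BJ)/def2-SVP in the gas phase.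

Now the geometry of the saddle point, one new bond at a time. The optimised structure has O6-C9 at 2.04 Å at the transition state. The forecast of 2.15 Å for O6-C9 is 0.11 Å longer than the calculated value and counts as a hit. I turn to the other contact, and there the structure has C2-O5 at 2.14 Å. The forecast of 1.85 Å for C2-O5 is 0.29 Å shorter than the calculated value. I set the finished ring beside them, with O6-C9 at 1.41 Å at the product end of the path and C2-O5 at 1.40 Å.

Lengths alone leave me short of an answer on how far the electrons have moved. I need a measure for that: by bond order is meant the Wiberg bond order in the IAO basis, by charge the IAO charge, at B3LYP-D3(BJ)/def2-SVP. The new bonds stand at a bond order of 0.25 for O6-C9 at the transition state and a bond order of 0.17 for C2-O5. O6-C9 has covered 25% of the way to its product bond order, and C2-O5 has covered 18% of the way to its product bond order. The blind forecast that C2-O5 would be clearly more advanced than O6-C9 does not hold. The two forming bonds have made 21% of their change in bond order on average. The saddle point also has a synchronicity of 0.83 at the transition state. In the chain I read a bond order of 1.22 for C3-C1 at the transition state, a bond order of 1.60 for O6-C3 and a bond order of 1.46 for C1-C2. The aldehyde carbonyl stands at a bond order of 1.68 for C9-O5. Then the charge between the partners. Partner A has given up 0.08 e of charge at the transition state, and partner B has taken up 0.08 e of charge at the transition state.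

One question remains: the place of the saddle point along the path. The blind forecast that the transition state would be early holds: the transition state is early.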